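We begin with what the forecaster could see: the two structures, the bonds that change, the level, the medium and the question. It saw no number of the calculation: no length, no charge, no energy. We write the reaction on the board as drawn: `[NH:8]=[NH:5].CC(C)/[CH:7]=[N:3]/C>>CC(C)[CH2:7][NH:3]C.[N:8]#[N:5]`.

As drawn, from left to right, this step is a transfer of two hydrogens from cis-diimide to an imine.

Partner A is `[NH:8]=[NH:5]`, which bears H8, H5, N5 and N8, and partner B is `C/[N:3]=[CH:7]/C(C)C`, which bears N3 and C7.

Let us read the atoms one at a time. In partner A, N8 carries H8, N5 carries H5, and the two nitrogens share a double bond. In partner B, C7 carries the isopropyl group and one hydrogen, N3 carries the methyl group, and C7 and N3 share a double bond. Two bonds must form, H8-C7 and H5-N3, and two must break, H8-N8 and N5-H5. C7-N3 drops to a single bond, N8-N5 rises to a triple bond, and N8 and N5 leave as dinitrogen.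

Now let us walk through the reasoning of the forecaster. The forecaster reasoned that the formation of dinitrogen should make the step strongly downhill, so the transition state should stay off the late side. The forecaster expected the imine to take up the hydrogens more readily than a plain alkene, because its polarity should match a polarized transfer. The forecaster inferred that the barrier would lie somewhat below that of an alkene reduction by diimide. The hydrogen on its way to N3 should move like a proton toward a basic nitrogen and should run ahead. H8 should move to C7 as a hydride-like entity and should trail. The forecaster pictured H8-C7 as still long at the transition state and H8-N8 as stretched but far from broken. The forecaster concluded that the lead on one side and the lag on the other would average to a midpoint geometry with a central transition state.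

With all of that on the board, we turn to the calculation. For the overall course of the reaction, the path runs in one stage, and the saddle point has a single imaginary frequency of 701i cm-1.

How far do the departing hydrogens stretch their bonds? Partner A enters with an H8-N8 distance of 1.05 Å at the reactant end of the path, and beside it an N5-H5 distance of 1.05 Å. Partner A then shows an H8-N8 distance of 1.15 Å at the transition state. The forecast of 1.25 Å for H8-N8 came out 0.10 Å too long, which counts as a hit. H8-N8 at the transition state, 1.15 Å, and N5-H5, 1.16 Å, are about the same.

What about the new bond to carbon? The optimised structure has an H8-C7 distance of 1.67 Å at the transition state. The forecast of 1.45 Å for H8-C7 came out 0.22 Å too short. The finished bond appears as an H8-C7 distance of 1.12 Å at the product end of the path. On the nitrogen of partner B, we read an H5-N3 distance of 1.46 Å at the transition state, and the finished bond stands as an H5-N3 distance of 1.02 Å at the product end of the path.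

Distances alone leave us wanting a second measure, so we bring one in. Bond orders are Wiberg bond orders in the IAO basis and charges are IAO charges, at B3LYP-D3(BJ)/def2-SVP. How much of each bond exists at the saddle point? For the two bonds that form we have a bond order of 0.20 for H8-C7 at the transition state and a bond order of 0.28 for H5-N3. For the two bonds that break we have a bond order of 0.71 for H8-N8 and a bond order of 0.63 for N5-H5. Between the heavy atoms stand a bond order of 2.19 for N8-N5 and a bond order of 1.57 for C7-N3.

We can also put each bond on a scale from its start to its finish. H8-C7 has covered 21% of the way to its product bond order, and H5-N3 has covered 28% of the way to its product bond order. H8-N8 has covered 19% of the way to its product bond order, and N5-H5 has covered 28% of the way to its product bond order. The four forming and breaking bonds have made 24% of their change in bond order on average, and the calculation adds a synchronicity of 0.89 at the transition state. The blind forecast that the transition state would be central does not hold: the transition state is early.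

Which pairing of frontier orbitals lies closer? The gap from the HOMO of partner B to the LUMO of partner A at B3LYP-D3(BJ)/def2-SVP, 5.2 eV, is smaller than the gap from the HOMO of partner A to the LUMO of partner B at B3LYP-D3(BJ)/def2-SVP, 6.6 eV. How much charge crosses between the two molecules? Partner A has given up 0.07 e of charge at the transition state, and partner B has taken up 0.07 e of charge at the transition state.

That leaves the energies, and we fix the convention here. Energies are given in electronic energy at ωB97M-V/def2-TZVP//B3LYP-D3(BJ)/def2-SVP in the gas phase, unless something else is named, and a barrier is counted from the separated molecules. What does it cost to bend the two molecules into shape? The electronic distortion energy of partner A at B3LYP-D3(BJ)/def2-SVP in the gas phase, 9.6 kcal/mol, is larger than that of partner B, 5.8 kcal/mol. Set against that distortion is an electronic interaction energy of -21.7 kcal/mol between the two distorted partners at the transition state at B3LYP-D3(BJ)/def2-SVP in the gas phase. Across the whole step we have a reaction energy of -73.1 kcal/mol in electronic energy between the separate, relaxed molecules of the two sides at ωB97M-V/def2-TZVP//B3LYP-D3(BJ)/def2-SVP in the gas phase. For the climb to the transition state, the calculation has a 3.1 kcal/mol barrier in electronic energy above the separated molecules at ωB97M-V/def2-TZVP//B3LYP-D3(BJ)/def2-SVP in the gas phase. The blind forecast of 19.0 kcal/mol for the barrier in electronic energy above the separated molecules at ωB97M-V/def2-TZVP//B3LYP-D3(BJ)/def2-SVP in the gas phase came out 15.9 kcal/mol too high.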